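Start with what sits on the reacting atoms in `[CH:8]#[N+:9][S-:4].c1cncc([C:5]2=[CH:1]CCC2)c1>>c1cncc([C@:5]23CCC[C@H:1]2[S:4][N:9]=[CH:8]3)c1`. The three-atom partner is a chain of C8, N9 and S4. C8 carries one hydrogen, N9 carries no substituent, and S4 is terminal, bonded to N9 and to nothing else. As drawn, C8-N9 is a triple bond, N9 has a formal positive charge and S4 a formal negative charge. The other partner is a cyclopentene, and C5 and C1 are the two carbons of its ring double bond. C5 carries a pyridyl group, joined through a ring carbon that is separated from the pyridine nitrogen by one carbon atom. Both ring carbons next to that point of attachment bear hydrogen. C5 is also bonded to a ring methylene group. C1 carries one hydrogen and is bonded to a ring methylene group as well. Three methylene groups in all complete the carbocycle, and none of them is labelled.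

As drawn, from left to right, this step is a 1,3-dipolar cycloaddition of a nitrile sulfide to an alkene.

Now the account of the bonds. Two bonds form: C8-C5 and S4-C1. So the carbon end of the chain goes to the alkene carbon with the pyridyl group, and the sulfur end goes to the alkene carbon with the hydrogen. C5-C1 drops to a single bond. C8-N9 is drawn triple in the reactant and double in the product. The nitrogen-sulfur bond is drawn single on both sides. Every atom of both partners stays in the product, and each hydrogen stays on its carbon.

The product has a new five-membered ring. Its members are C8, N9, S4, C1 and C5. It is fused to the carbocycle, and the two rings share the bond C1-C5. In the product C5 has four carbon neighbours: C8, C1, a ring methylene carbon and the pyridyl carbon. C1 has S4, C5, a ring methylene carbon and its hydrogen. C8 keeps its hydrogen and is now bonded to C5 and N9. The formal charges on N9 and S4 are gone, and C1 and C5 are drawn as stereocentres.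

Energies are electronic, at B3LYP-D3(BJ)/def2-SVP in the gas phase, counted from the complex of the two partners; how far a bond has come means the share made of its change in Wiberg bond order between the path's two ends. This step's barrier is 10.6 kcal/mol and its reaction energy -36.2 kcal/mol. The saddle point in numbers: C8-C5 2.23 Å (bond order 0.27) and S4-C1 2.75 Å (bond order 0.26). 28%: so far, on the mean, the two forming bonds have come at the saddle point; over 410 steps of the class, computed alike, the median is 27%, and the middle eight tenths run from 22% to 32%: this step lies inside that span. Of these steps the half with a reaction energy of -33.6 kcal/mol or under has its saddle points at a median of 26%, the other half at 29%: in this class the bonds have come less far at the saddle points of the more downhill steps; this step is of the more downhill half. Three classes computed alike, in the order of their median reaction energies, each with that median and with the median of how far the bonds have come at its saddle points: this step's own class, 410 steps: -33.6 kcal/mol, 27%; 142 steps of the kind a loss of carbon dioxide from a beta-lactone ([2+2] cycloreversion to an alkene): -14.7 kcal/mol, 59%; 152 steps of the kind a [1,5]-sigmatropic shift of a silyl group around a cyclopentadiene ring: +1.4 kcal/mol, 51%. Within 5 points of the median of this step's class: there lie eight of ten or more of its steps, and so much a next step of the class has to allow for; less far the more downhill that next step is. B3LYP-D3(BJ)/def2-SVP puts this step's reaction energy too high: on the same geometries ωB97M-V/def2-TZVP gives -45.6 kcal/mol. At ωB97M-V/def2-TZVP the median reaction energy for this step's class would be about -44 kcal/mol in place of -33.6 kcal/mol.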